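How far along its path does the saddle point of this step lie, and how does that stand among the steps of its class?

Let us start with the ring of atoms in which the bonds change, and read it off the reaction as drawn: `C=CC[N+:7](=[CH2:8])[O-:1].O=[N+]([O-])[CH:5]=[CH2:4]>>C=CC[N:7]1[CH2:8][C@H:5]([N+](=O)[O-])[CH2:4][O:1]1`. At the saddle point the reacting atoms O1, N7, C8, C5 and C4 form a ring of five, and the transition state is endo. The step drawn here, read from left to right, is a 1,3-dipolar cycloaddition of a nitrone to an alkene.

Take the nitrone, `C=CC[N+:7](=[CH2:8])[O-:1]`, atom by atom. Its oxygen, O1, bears a formal negative charge and is bonded to N7, which bears a formal positive charge. N7 is joined by a double bond to C8, a methylene end with two hydrogens. N7 also bears the allyl group, whose carbon-carbon double bond is drawn unchanged on both sides of the reaction.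

The alkene, `[CH2:4]=[CH:5][N+](=O)[O-]`, brings the other two atoms. C5 bears one hydrogen and the nitro group. C4 is a methylene end with two hydrogens, joined to C5 by a double bond.

Now the bonds. Two new bonds form. C8-C5 joins the methylene end of the nitrone to the alkene carbon that bears the nitro group. O1-C4 joins the oxygen of the nitrone to the methylene end of the alkene. C8-N7 drops to a single bond, and C5-C4 drops to a single bond. N7-O1 is drawn as a single bond on both sides. No bond is drawn as breaking.

The product is `C=CC[N:7]1[CH2:8][C@H:5]([N+](=O)[O-])[CH2:4][O:1]1`. It holds a five-membered ring in which O1 is bonded to N7 and C4, and C8 links N7 to C5. The formal charges on N7 and O1 are gone, while the nitro group keeps its own. N7 still bears the allyl group. C5 now has four different neighbours: its hydrogen, the nitrogen of the nitro group, C8 and C4. It is drawn as a stereocentre.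

A bond's progress is the share made of its change in Wiberg bond order from end to end of the path; the energies, electronic, in the gas phase, at B3LYP-D3(BJ)/def2-SVP, count from the complex of the two partners. 9.0 kcal/mol up to the saddle point, -21.1 kcal/mol from end to end of the path. The saddle point has C8-C5 at 2.24 Å (bond order 0.33) and O1-C4 at 1.90 Å (bond order 0.49). The 415 steps of its class, computed alike, have a median of 39% for how far the two forming bonds have come at the saddle point, and eight of ten lie between 30% and 42%; here it is 40% on the mean: this step lies inside that span. Halved at the median of their reaction energies, -20.9 kcal/mol, these steps show a median of 37% at the saddle points of the more downhill half and of 41% in the other half: in this class the bonds have come less far at the saddle points of the more downhill steps; this step is of the more downhill half. Taken class by class, 87 classes computed alike: the classes' saddle points lie at a median of 27% in the third with the most downhill median reaction energies (-107.9 kcal/mol to -31.5 kcal/mol), 39% in the middle third, 51% in the third at the uphill end (-9.5 kcal/mol to +39.7 kcal/mol); this step's class, at -20.9 kcal/mol, belongs to the middle third; for related steps textbooks know this direction, the more downhill the earlier the saddle point, as the Hammond postulate. On a next step of this step's class allow for 9 points to either side of the class's median: eight of ten or more of its steps lie within that; less far the more downhill that next step is.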